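In `COC(=O)[CH2:3][C:4](C)(C)[N+:6](C)(C)[O-:1]`, C4 carries two methyl groups and the nitrogen N6. N6 bears two methyl groups of its own and the oxygen O1, with a formal positive charge on N6 and a formal negative charge on O1. C3, the neighbour of C4, carries the ester group, the hydrogen H3 and one further hydrogen.

What do the two sides of the step say about the bonds? The reaction as drawn is `COC(=O)[CH2:3][C:4](C)(C)[N+:6](C)(C)[O-:1]>>COC(=O)[CH:3]=[C:4](C)C.C[N:6](C)[OH:1]`.

As drawn, from left to right, this step is a Cope elimination.

H3-O1 forms, H3-C3 breaks and C4-N6 breaks, while C3-C4 rises to a double bond. The ester group stays on C3 in `COC(=O)[CH:3]=[C:4](C)C`, and N6 leaves with O1 and H3 in `CN(C)O`.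

Where was the saddle point of this step found? It and the minima on both sides were optimised at B3LYP-D3(BJ)/def2-SVP. The transition state is s-cis: the oxygen of the non-reacting carbonyl group on C3 stands on the same side of its bond to C3 as the forming double bond C3-C4.

How high is that saddle point? The level is B3LYP-D3(BJ)/def2-SVP in the gas phase, the energies are given in electronic energy and a barrier is counted from the reactant at its lowest located minimum, unless something else is named. For these structures the calculation arrives at a barrier of 10.1 kcal/mol at B3LYP-D3(BJ)/def2-SVP in the gas phase, in electronic energy, above the reactant at its lowest located minimum.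

What do other levels give for the same structures? Each of them is a single point on those geometries. The first single point comes to a barrier of 11.3 kcal/mol at B3LYP/6-31G(d)//B3LYP-D3(BJ)/def2-SVP in the gas phase, in electronic energy, above the reactant at its lowest located minimum. The second, with the basis set of the optimisation, yields a barrier of 8.4 kcal/mol at B3LYP/def2-SVP//B3LYP-D3(BJ)/def2-SVP in the gas phase, in electronic energy, above the reactant at its lowest located minimum. A third, with another functional and another basis set, comes out at a barrier of 14.6 kcal/mol at M06-2X/def2-TZVP//B3LYP-D3(BJ)/def2-SVP in the gas phase, in electronic energy, above the reactant at its lowest located minimum.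

What energy separates the two sides of the step? The optimisation level itself has a reaction energy of 1.6 kcal/mol at B3LYP-D3(BJ)/def2-SVP in the gas phase, in electronic energy, between the separate, relaxed molecules of the two sides. The first single point yields a reaction energy of -7.9 kcal/mol at B3LYP/6-31G(d)//B3LYP-D3(BJ)/def2-SVP in the gas phase, in electronic energy, between the separate, relaxed molecules of the two sides. The second has a reaction energy of -10.0 kcal/mol at B3LYP/def2-SVP//B3LYP-D3(BJ)/def2-SVP in the gas phase, in electronic energy, between the separate, relaxed molecules of the two sides. The third comes to a reaction energy of 2.7 kcal/mol at M06-2X/def2-TZVP//B3LYP-D3(BJ)/def2-SVP in the gas phase, in electronic energy, between the separate, relaxed molecules of the two sides.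

How far does each barrier lie from the one at the level of the optimisation? For the first single point, with B3LYP-D3(BJ)/def2-SVP as the reference, B3LYP/6-31G(d)//B3LYP-D3(BJ)/def2-SVP gives a barrier, counted from the reactant at its lowest located minimum, that is 1.2 kcal/mol higher, in electronic energy in the gas phase.

And what does the dispersion term contribute to the barrier? At B3LYP-D3(BJ)/def2-SVP, in electronic energy, the D3(BJ) dispersion term raises the barrier, counted from the reactant at its lowest located minimum, by 1.7 kcal/mol.

That leaves the third single point: with B3LYP-D3(BJ)/def2-SVP as the reference, M06-2X/def2-TZVP//B3LYP-D3(BJ)/def2-SVP gives a barrier, counted from the reactant at its lowest located minimum, that is 4.5 kcal/mol higher, in electronic energy in the gas phase.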